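`c1c(cc([c:4]([cH:7]1)[C:1](=[O:5])[NH:6][c:2]1cn2c(n1)c(C)nc(C)c2)F)[C@@H]1CN(CC1)C`

I start with the rings. A six-membered ring and a five-membered ring are fused, and they share a nitrogen. Both methyl groups sit on the six-membered ring. I also see a benzene ring. It carries a fluorine next to C4, and opposite C4 it holds a saturated five-membered ring with a methyl on its nitrogen. C1 links C4 to N6 and bears O5. N6 carries H6 and bonds to C2, which lies in the five-membered ring of the fused pair. Here is the molecule: `c1c(cc([c:4]([cH:7]1)[C:1](=[O:5])[NH:6][c:2]1cn2c(n1)c(C)nc(C)c2)F)[C@@H]1CN(CC1)C`. The moving part is C1-N6. The step is a turn around the carbon-nitrogen bond in an N-aryl amide. I have a ring system at each end of the amide. Both energies and geometries come from a neural network potential named OrbMol v2. In the starting form H6 stands on the side of O5, and in the final form C2 does.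

The forecaster worked blind, with the drawing, the kind of step and a note on the starting form, and no number. It took the start for the less favoured cis amide, with the heteroaryl group opposite O5 and crowded against the fluorinated benzoyl ring, which had to twist. It judged the end to be the usual trans amide, well below the start, as N6-H6 pointed toward the ortho fluorine and the heteroaryl ring could lie coplanar with its ring carbon-hydrogen near O5. It traced the barrier to lost nitrogen-to-carbonyl resonance, already weakened as the electron-poor heteroaryl group competed for the nitrogen lone pair and the aroyl carbon was conjugated with its own ring. It reasoned that starting from the higher cis form removed the energy gap from a trans-side barrier, which left a moderate climb. At the saddle it pictured the lone pair out of conjugation and N6 somewhat pyramidal, and it judged that C1-N6 would stretch.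

Now I open the calculation. Gas-phase electronic energy is meant, counted from the starting form. I read a barrier of 14.9 kcal/mol. The path started from a single starting conformer. I also note 22.3 kcal/mol for the reverse step. The second minimum sits 7.4 kcal/mol below the first. The guess for the barrier, 12.5 kcal/mol, proved 2.4 kcal/mol too low. For end minus start the forecast was -5.5 kcal/mol, 1.9 kcal/mol too high. OrbMol v2 was fitted to ωB97M-V/def2-TZVPD. Next I follow the atoms. C1-N6 passes from 1.38 Å in the starting form to 1.45 Å at the top of the barrier and to 1.36 Å in the final form. The guess for the axis at the transition state, 1.44 Å, proved 0.01 Å too short. In the starting form the total of the bond angles around N6 is 359°, at the top of the barrier about 340°, in the final form 360°. Just one of the two ways over the top was followed. At the top of the barrier the torsion angle O5-C1-N6-H6 comes to 70°; it is about 5° in the starting form and about 180° in the final form. In the starting form the torsion O5-C1-N6-C2 is about -165°, at the top of the barrier -61°, in the final form about 0°. At the top of the barrier H6 and C2 straddle the carbonyl plane and lean toward O5. C1-O5 moves from 1.21 Å through 1.20 Å at the top of the barrier to 1.22 Å. In the starting form C1-C4 is 1.50 Å, at the top of the barrier 1.49 Å, in the final form 1.50 Å. I look outward to the rings. The group joined through C2-N6 turns as well. A turn about C1-C4 comes with the motion. The departure from flat about C1-C4 goes from about 45° through about 35° at the top of the barrier to about 5°.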